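Start with what is drawn in `CC(=O)[C:2]#[N+:3][O-:5].CC[C:6]#[C:9]C(=O)OC>>CC[c:6]1[c:2](C(C)=O)[n:3][o:5][c:9]1C(=O)OC`. An acetyl group sits on C2, the carbon end of the nitrile oxide. C2 is joined by a triple bond to N3, which carries the formal plus charge, and O5 on that nitrogen carries the formal minus charge. The other partner is an alkyne with an ethyl group on C6 and a methyl ester on C9, so both ends of its triple bond are substituted and neither end has a hydrogen. Reading across to the product, each end of the nitrile oxide has picked up one alkyne carbon: C2 is joined to C6, and O5 is joined to C9. Two bonds form, and no atom leaves, so every atom of both partners ends up in the product. The product is an isoxazole, and its ring as drawn has five atoms: C2, N3, O5, C9 and C6. The formal charges on N3 and O5 are gone on the product side. N3 and O5 stay bonded to each other, and neither carries a substituent. C2 keeps its acetyl group, C6 its ethyl group and C9 its ester, so each ring carbon carries one group, and C6 with its ethyl group stands between the other two. The acetyl carbonyl and the ester carbonyl are drawn the same on both sides and take no part in the bond changes. All of this happens in one step with one transition state, and at that saddle point the reacting atoms form a ring of five.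

Energies are electronic, at B3LYP-D3(BJ)/def2-SVP; the barrier is counted from the complex of the two partners; each number in a solvent rests on single points at the gas-phase geometries and is set against the gas phase; 0.5 kcal/mol or less counts as about the same.

For this ring closure the calculation arrives at a barrier of 19.1 kcal/mol in the gas phase.

For acetonitrile, the conductor-like model lowers the barrier by 0.8 kcal/mol; SMD lowers it by 0.7 kcal/mol.

For toluene, the conductor-like model lowers the barrier by 0.5 kcal/mol; SMD lowers it by 0.3 kcal/mol: both count as about the same as in the gas phase.

Between the two solvents in the conductor-like model the barrier differs by 0.3 kcal/mol, which counts as about the same.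

The charges are IAO charges.

The labelled atoms are C2, N3 and O5 of the nitrile oxide and C6 and C9 of the alkyne; C2-C6 and O5-C9 form as new bonds, and the triple bonds C2-N3 and C6-C9 each drop to a double bond in the ring as drawn.

The labelled atoms bear 0.27 e less charge, whatever its sign, at the transition state than at the reactant end of the path.

In every 100 steps computed alike whose labelled atoms bear over 0.10 e less charge, signs aside, at the transition state, acetonitrile in the conductor-like model lowers the barrier in 31, raises it in 33 and leaves it about the same in 36: this step belongs to the 31 with the lower barrier; in SMD acetonitrile lowers this step's barrier.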